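The question is which bonds change in the step `COC[C:8](=[O:9])/[CH:6]=[C:7](/C)[O:2][CH:5]=O>>COC/[C:8]([O:9][CH:5]=O)=[CH:6]/[C:7](C)=[O:2]` and how high its barrier is.

Read from left to right, the reactant starts with a methoxymethyl group on C8. C8 is a ketone carbon, with a double bond to O9 and a single bond to C6. C6 bears one hydrogen and a double bond to C7. C7 bears a methyl group and O2, and O2 in turn carries the formyl carbon C5, which holds a hydrogen and a double-bonded oxygen of its own. One end of the molecule is thus a ketone and the other a formate ester of an enol, and the two are joined through C6. As drawn, C8 and O2 stand on the same side of the double bond between C6 and C7. The chain O2, C7, C6, C8, O9 has an oxygen at each end: one holds the formyl group and the other is bare.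

The product has the same atoms in a new arrangement. C5 sits on O9, so O9-C5 forms and O2-C5 breaks: the formyl group has passed from one end of the chain to the other. O2, left without C5, ends as a ketone oxygen on C7: C7-O2 rises to a double bond and C6-C7 drops to a single bond. O9, with C5 on it, ends as an ester oxygen on C8: O9-C8 drops to a single bond and C8-C6 rises to a double bond. The methoxymethyl group stays on C8 and the methyl group stays on C7. In the product, O9 and C7 stand on the same side of the double bond between C8 and C6. The step therefore makes one bond, breaks one bond and changes the order of four bonds.

Each number in a solvent rests on single points at the gas-phase geometries, in electronic energy at B3LYP-D3(BJ)/def2-SVP, and is set against the gas phase; the barrier is counted from the minimum at the reactant end of the path; up to 0.5 kcal/mol counts as about the same. This formyl transfer has, in the calculation, a barrier of 11.6 kcal/mol in the gas phase. For acetonitrile, the conductor-like model lowers the barrier by 0.2 kcal/mol; SMD lowers it by 0.8 kcal/mol: the first counts as about the same as in the gas phase. For toluene, the conductor-like model lowers the barrier by 0.1 kcal/mol; SMD lowers it by 0.7 kcal/mol: the first counts as about the same as in the gas phase. Between the two solvents in the conductor-like model the barrier differs by 0.1 kcal/mol, which counts as about the same. Charges are IAO charges. The labelled atoms are the two oxygens O2 and O9, the formyl carbon C5 and the three chain carbons C6, C7 and C8; at them O9-C5 forms, O2-C5 breaks, C8-C6 and C7-O2 rise to double bonds, and O9-C8 and C6-C7 drop to single bonds. The labelled atoms bear 0.13 e more charge, whatever its sign, at the transition state than at the reactant end of the path. Of every 100 steps computed alike whose labelled atoms bear over 0.10 e more charge, signs aside, at the transition state, acetonitrile in the conductor-like model lowers the barrier in 64, leaves it about the same in 20 and raises it in 16: this step is one of the 20 with about the same barrier; in SMD acetonitrile lowers this step's barrier.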